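`[CH2:5]=[S+:9][O-:1].COC(=O)[CH:8]=[CH2:6]`

Five atoms make up the ring at the transition state: C5, S9, O1, C6 and C8. I walk round it. `[CH2:5]=[S+:9][O-:1]` brings C5, S9 and O1. S9 carries the formal positive charge, O1 the formal negative one, and C5 is double-bonded to S9. `[CH2:6]=[CH:8]C(=O)OC` brings C8 and C6, the two carbons of its double bond, and the ester group is attached to C8. C5-C8 forms. O1-C6 forms. C5-S9 drops to a single bond. C8-C6 drops to a single bond. The drawn product `COC(=O)[C@@H]1COSC1` is a five-membered ring with sulfur and oxygen as neighbours. The calculation calls this saddle point exo, with the ester carbonyl group s-cis to the reacting C8-C6 double bond. I note that and move on.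

Now the level. The saddle point and the minima on both sides were optimised at B3LYP-D3(BJ)/def2-SVP in the gas phase. Every other level is a single point on those geometries. I have two questions. How high is the barrier at each level? What is the reaction energy at each level?

Barriers are counted from the separated molecules; unless something else is named they are given in electronic energy, in the gas phase, at B3LYP-D3(BJ)/def2-SVP. I take the shifts one level at a time, and I begin with the level nearest in name to the geometry's own. Going from B3LYP-D3(BJ)/def2-SVP to B3LYP/6-31G(d)//B3LYP-D3(BJ)/def2-SVP, in electronic energy in the gas phase, raises the barrier, counted from the separated molecules, by 7.2 kcal/mol. Now I change the name of the functional and keep that basis set. Going from B3LYP-D3(BJ)/def2-SVP to M06-2X/6-31G(d)//B3LYP-D3(BJ)/def2-SVP, in electronic energy in the gas phase, raises the barrier, counted from the separated molecules, by 2.6 kcal/mol. I keep that functional and change the basis set. Going from B3LYP-D3(BJ)/def2-SVP to M06-2X/def2-TZVP//B3LYP-D3(BJ)/def2-SVP, in electronic energy in the gas phase, raises the barrier, counted from the separated molecules, by 10.1 kcal/mol. Next I return to the basis set of the geometry's own level, and two other functionals remain. Going from B3LYP-D3(BJ)/def2-SVP to PBE0-D3(BJ)/def2-SVP//B3LYP-D3(BJ)/def2-SVP, in electronic energy in the gas phase, moves the barrier, counted from the separated molecules, by 0.6 kcal/mol, which counts as about the same. One remains. Going from B3LYP-D3(BJ)/def2-SVP to ωB97X-D/def2-SVP//B3LYP-D3(BJ)/def2-SVP, in electronic energy in the gas phase, raises the barrier, counted from the separated molecules, by 5.1 kcal/mol.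

That settles the shifts, so I write down the barriers themselves, in the same order. In the calculation, the barrier in electronic energy above the separated molecules in the gas phase, always with the saddle point and the minima on both sides as optimised at B3LYP-D3(BJ)/def2-SVP, comes to 7.6 kcal/mol at B3LYP-D3(BJ)/def2-SVP, 14.8 kcal/mol at B3LYP/6-31G(d), 10.2 kcal/mol at M06-2X/6-31G(d), 17.7 kcal/mol at M06-2X/def2-TZVP, 7.0 kcal/mol at PBE0-D3(BJ)/def2-SVP and 12.7 kcal/mol at ωB97X-D/def2-SVP.

Now the other end of the step: the closed ring against the two reactants. I start again from the geometry's own level and keep the order. The calculation ends the step with a reaction energy of -44.0 kcal/mol in electronic energy between the separate, relaxed molecules of the two sides at B3LYP-D3(BJ)/def2-SVP in the gas phase. Next I write down a reaction energy of -36.9 kcal/mol in electronic energy between the separate, relaxed molecules of the two sides at B3LYP/6-31G(d)//B3LYP-D3(BJ)/def2-SVP in the gas phase. The following pair is a reaction energy of -52.3 kcal/mol in electronic energy between the separate, relaxed molecules of the two sides at M06-2X/6-31G(d)//B3LYP-D3(BJ)/def2-SVP in the gas phase and a reaction energy of -36.1 kcal/mol in electronic energy between the separate, relaxed molecules of the two sides at M06-2X/def2-TZVP//B3LYP-D3(BJ)/def2-SVP in the gas phase. The last pair is a reaction energy of -51.6 kcal/mol in electronic energy between the separate, relaxed molecules of the two sides at PBE0-D3(BJ)/def2-SVP//B3LYP-D3(BJ)/def2-SVP in the gas phase and a reaction energy of -49.2 kcal/mol in electronic energy between the separate, relaxed molecules of the two sides at ωB97X-D/def2-SVP//B3LYP-D3(BJ)/def2-SVP in the gas phase.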